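Bonds to settle in `CO[C@@H:5]([CH:4]=[CH2:6])[CH2:8][C:7](F)=[CH2:2]>>CO/[CH:5]=[CH:4]/[CH2:6][CH2:2][C:7](F)=[CH2:8]`: C6-C2 forms and C5-C8 breaks. The step drawn here, read from left to right, is a Cope rearrangement. I read off the rest from the drawing. C4-C5 rises to a double bond. C8-C7 rises to a double bond. C6-C4 drops to a single bond. C7-C2 drops to a single bond. C5 carries the methoxy group, and C7 carries the fluorine. At the transition state the reacting atoms form a ring of six atoms, in a boat shape.

Now my questions. How high is this saddle point? And when I say "the barrier", which number do I mean? I fix my convention now. What follows is electronic energy at ωB97M-V/def2-TZVP on geometries from B3LYP-D3(BJ)/def2-SVP in the gas phase, with each barrier counted from the reactant at its lowest located minimum, wherever nothing else is named.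

I start from the bare electronic energy, and the calculation gives a barrier that comes to 43.6 kcal/mol in electronic energy above the reactant at its lowest located minimum at ωB97M-V/def2-TZVP//B3LYP-D3(BJ)/def2-SVP in the gas phase. Now I go through the kinds of energy, one at a time. With zero-point energy, I write down a barrier that comes to 42.6 kcal/mol in electronic energy with zero-point energy above the reactant at its lowest located minimum at ωB97M-V/def2-TZVP//B3LYP-D3(BJ)/def2-SVP in the gas phase.

The enthalpy of activation is the difference in enthalpy between the transition state and the reactant. For this step I note a barrier that comes to 41.9 kcal/mol in enthalpy above the reactant at its lowest located minimum at ωB97M-V/def2-TZVP//B3LYP-D3(BJ)/def2-SVP in the gas phase.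

Free energy comes next, with harmonic modes, and I take a barrier that comes to 44.3 kcal/mol in free energy (harmonic, 1 atm) above the reactant at its lowest located minimum at ωB97M-V/def2-TZVP//B3LYP-D3(BJ)/def2-SVP in the gas phase. For the low modes I record a barrier that comes to 43.6 kcal/mol in free energy (low modes after Grimme, 1 atm) above the reactant at its lowest located minimum at ωB97M-V/def2-TZVP//B3LYP-D3(BJ)/def2-SVP in the gas phase. I switch the standard state, with harmonic modes, and I record a barrier that comes to 44.3 kcal/mol in free energy (harmonic, 1 M) above the reactant at its lowest located minimum at ωB97M-V/def2-TZVP//B3LYP-D3(BJ)/def2-SVP in the gas phase. With the low modes and that same standard state I record a barrier that comes to 43.6 kcal/mol in free energy (low modes after Grimme, 1 M) above the reactant at its lowest located minimum at ωB97M-V/def2-TZVP//B3LYP-D3(BJ)/def2-SVP in the gas phase.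

I move on. I hold the geometries still and change only the method. With the saddle point and the minima on both sides kept as optimised at B3LYP-D3(BJ)/def2-SVP, the barrier in electronic energy above the reactant at its lowest located minimum in the gas phase comes to 35.5 kcal/mol at B3LYP-D3(BJ)/def2-SVP, 39.0 kcal/mol at B3LYP/6-31G(d), 35.5 kcal/mol at B3LYP-D3(BJ)/def2-TZVP, 41.0 kcal/mol at M06-2X/6-311+G(d,p) and 43.6 kcal/mol at ωB97M-V/def2-TZVP.

Last, I ask what the surroundings do to the barrier. The barrier, counted from the reactant at its lowest located minimum, moves by 0.8 kcal/mol on the way from the gas phase into the SMD (solvation model based on density) continuum model of acetonitrile, at B3LYP-D3(BJ)/def2-SVP, in electronic energy: the two values count as about the same. Then, the barrier, counted from the reactant at its lowest located minimum, moves by 0.5 kcal/mol on the way from the gas phase into the SMD (solvation model based on density) continuum model of toluene, at B3LYP-D3(BJ)/def2-SVP, in electronic energy: the two values count as about the same.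

Where does the step lead? The path closes with a -9.2 kcal/mol reaction energy in electronic energy between the minima at the two ends of the path at B3LYP-D3(BJ)/def2-SVP in the gas phase. The step ends with a -8.4 kcal/mol reaction energy in electronic energy between the minima at the two ends of the path at ωB97M-V/def2-TZVP//B3LYP-D3(BJ)/def2-SVP in the gas phase.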